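On the left of `C[N:9]1[CH2:1][C@:2](C)(c2ccccc2)[C:8]1=O>>C[N:9]=[C:8]=O.C[C:2](c1ccccc1)=[CH2:1]`, a methyl group sits on N9, and C2 carries a methyl group and a phenyl group. C1 is a methylene, and C8 is the carbonyl carbon, bonded to both N9 and C2. The ring of the reactant has four atoms.

As drawn, from left to right, this step is a [2+2] cycloreversion of a beta-lactam to an alkene and an isocyanate.

Which bonds have to change? Two bonds break, C2-C8 and C1-N9. C2-C1 rises to a double bond, and N9-C8 rises to a double bond. The fragment with N9 and C8 keeps the methyl group on N9 and the oxygen on C8; the fragment with C1 and C2 keeps the methyl and phenyl groups on C2.

Does one path carry all of this, or does it come in separate stages? Along the path the bonds change in one stage.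

How stretched are the two breaking bonds at the saddle point? The optimised reactant has a C2-C8 distance of 1.56 Å at the reactant end of the path and a C1-N9 distance of 1.46 Å. The saddle point shows 1.95 Å for C2-C8 and 2.17 Å for C1-N9 at the transition state.

Distances leave open how far each bond has come. Here, bond orders are Wiberg bond orders in the IAO basis and charges are IAO charges, at B3LYP-D3(BJ)/def2-SVP. Which of the two breaking bonds has come further? The bond order of C1-N9 at the transition state, 0.27, is smaller than that of C2-C8, 0.40. C2-C8 stands at 55% of its change in bond order at the transition state, and C1-N9 stands at 73% of its change in bond order. At the transition state, C1-N9 is further along than C2-C8. The step shows a synchronicity of 0.86 at the transition state.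

What becomes of the two bonds that gain order? The saddle point has C2-C1 with a bond order of 1.33 at the transition state and N9-C8 with a bond order of 1.53.

And what happens at N9, the atom that is losing its bond to C1? The calculation has a charge of -0.19 e on N9 at the reactant end of the path, and then a charge of -0.40 e on N9 at the transition state.

Where between reactant and products does this structure lie? The saddle point is late, and the two breaking bonds have made 64% of their change in bond order on average at the transition state.

How high is the climb? Energies are given in free energy (low modes after Grimme, 1 atm) at ωB97M-V/def2-TZVP//B3LYP-D3(BJ)/def2-SVP in the gas phase and a barrier is counted from the minimum at the reactant end of the path, unless something else is named. For this step the calculation gives a barrier of 54.9 kcal/mol above the minimum at the reactant end of the path, in free energy (low modes after Grimme, 1 atm) at ωB97M-V/def2-TZVP//B3LYP-D3(BJ)/def2-SVP in the gas phase.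

Where does the step end? The calculation closes it with a reaction energy of 4.4 kcal/mol between the minima at the two ends of the path, in free energy (low modes after Grimme, 1 atm) at ωB97M-V/def2-TZVP//B3LYP-D3(BJ)/def2-SVP in the gas phase.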